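`C[N+:6](C)(C)[N-:3][C:5](=[O:9])[c:7]1ccc([N+](=O)[O-])cc1`

A: N3 carries a negative formal charge and stands between two neighbours: the carbonyl carbon C5 and N6, a positively charged nitrogen with three methyl groups. C5 also holds O9 and the ring carbon C7, and a nitro group stands para to C7 on the ring.

B: And what does it become?

A: The step as drawn is `C[N+:6](C)(C)[N-:3][C:5](=[O:9])[c:7]1ccc([N+](=O)[O-])cc1>>C[N:6](C)C.O=[N+]([O-])c1cc[c:7]([N:3]=[C:5]=[O:9])cc1`.

A: The step drawn here, read from left to right, is a Curtius-type rearrangement of an N-acyl aminimide, the carbon group passing from the acyl carbon to nitrogen as the tertiary amine leaves.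

B: Which bonds change?

A: C7-N3 forms, C7-C5 breaks and N3-N6 breaks. C5-N3 gains double-bond character.

B: How high a barrier would one expect from these structures?

A: The forecaster reasoned that loss of the amine and migration of the aryl group would happen in one transition state. It judged trimethylamine a poorer leaving group than dinitrogen. The forecaster expected the nitro group to make C7 less nucleophilic and to slow the migration.

B: And the overall energy?

A: The forecaster thought the nitrogen-nitrogen bond of the reactant weak and its charge separation poorly stabilised. It expected the two neutral products to lie clearly below the reactant, by less than an azide losing dinitrogen would.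

B: Then let us have the calculation.

A: Energies are given in electronic energy at ωB97M-V/def2-TZVP//B3LYP-D3(BJ)/def2-SVP in the gas phase, unless something else is named, and a barrier is counted from the reactant at its lowest located minimum. The calculation gives a barrier of 41.2 kcal/mol in electronic energy above the reactant at its lowest located minimum at ωB97M-V/def2-TZVP//B3LYP-D3(BJ)/def2-SVP in the gas phase. The blind forecast of 32.0 kcal/mol for the barrier in electronic energy above the reactant at its lowest located minimum at ωB97M-V/def2-TZVP//B3LYP-D3(BJ)/def2-SVP in the gas phase was 9.2 kcal/mol too low.

B: What about zero-point energy?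

A: Zero-point energy brings us to a barrier of 37.1 kcal/mol in electronic energy with zero-point energy above the reactant at its lowest located minimum at ωB97M-V/def2-TZVP//B3LYP-D3(BJ)/def2-SVP in the gas phase.

B: And the enthalpy of activation?

A: It is the heat content of the saddle point minus that of the reactant, with zero-point and thermal energy included at constant pressure. Next comes a barrier of 38.0 kcal/mol in enthalpy above the reactant at its lowest located minimum at ωB97M-V/def2-TZVP//B3LYP-D3(BJ)/def2-SVP in the gas phase.

B: Free energy?

A: The harmonic treatment yields a barrier of 35.3 kcal/mol in free energy (harmonic, 1 atm) above the reactant at its lowest located minimum at ωB97M-V/def2-TZVP//B3LYP-D3(BJ)/def2-SVP in the gas phase. Treating the low modes after Grimme leaves a barrier of 35.8 kcal/mol in free energy (low modes after Grimme, 1 atm) above the reactant at its lowest located minimum at ωB97M-V/def2-TZVP//B3LYP-D3(BJ)/def2-SVP in the gas phase.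

B: And the standard state?

A: The other standard state has a barrier of 35.3 kcal/mol in free energy (harmonic, 1 M) above the reactant at its lowest located minimum at ωB97M-V/def2-TZVP//B3LYP-D3(BJ)/def2-SVP in the gas phase and a barrier of 35.8 kcal/mol in free energy (low modes after Grimme, 1 M) above the reactant at its lowest located minimum at ωB97M-V/def2-TZVP//B3LYP-D3(BJ)/def2-SVP in the gas phase.

B: Where else can the count start?

A: Counting from the end of the path gives a barrier of 41.2 kcal/mol in electronic energy above the minimum at the reactant end of the path at ωB97M-V/def2-TZVP//B3LYP-D3(BJ)/def2-SVP in the gas phase.

B: Where does the step lead?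

A: The path has a reaction energy in electronic energy between the minima at the two ends of the path at ωB97M-V/def2-TZVP//B3LYP-D3(BJ)/def2-SVP in the gas phase that comes to -21.2 kcal/mol. The smaller basis shows a reaction energy in electronic energy between the minima at the two ends of the path at B3LYP-D3(BJ)/def2-SVP in the gas phase that comes to -26.0 kcal/mol. The separate molecules give a reaction energy in electronic energy between the separate, relaxed molecules of the two sides at ωB97M-V/def2-TZVP//B3LYP-D3(BJ)/def2-SVP in the gas phase that comes to -13.5 kcal/mol. The blind forecast of -22.0 kcal/mol for the reaction energy in electronic energy between the separate, relaxed molecules of the two sides at ωB97M-V/def2-TZVP//B3LYP-D3(BJ)/def2-SVP in the gas phase was 8.5 kcal/mol too low.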